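Which bonds have to be made and which broken, and between which labelled atoms? You read them off the step as drawn: `[CH2:8]=[NH+:4][CH2-:9].N#Cc1cccc([C:3]#[CH:2])c1>>N#Cc1cccc([C:3]2=[CH:2][CH2:8][NH:4][CH2:9]2)c1`. The step drawn here, read from left to right, is a 1,3-dipolar cycloaddition of an azomethine ylide to an alkyne.

What do you have on the left? There are two molecules. One is the azomethine ylide `[CH2:8]=[NH+:4][CH2-:9]`, a chain of three heavy atoms. Its methylene end C8 is double-bonded to N4, which bears a positive formal charge and one hydrogen, and its other end, C9, is singly bonded to N4 and bears the negative formal charge. The other molecule is the alkyne `[CH:2]#[C:3]c1cccc(C#N)c1`, a benzene ring with a cyano group and, meta to it, an ethynyl group. Within that ethynyl group, C3 is the carbon on the ring and C2 is the terminal carbon with its hydrogen.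

What do you have on the right? There is one molecule, `N#Cc1cccc([C:3]2=[CH:2][CH2:8][NH:4][CH2:9]2)c1`, whose five-membered ring holds one nitrogen and one carbon-carbon double bond. What is new? C8-C2 forms, and C9-C3 forms. What is gone? No bond breaks outright as drawn. C8-N4 drops to a single bond, and C2-C3, drawn triple on the left, is drawn double on the right. Where are the formal charges now? The product carries none, and N4 is a neutral amine nitrogen. The benzene ring sits on C3, one end of the new double bond, and the other end, C2, carries one hydrogen.

The class is one in which two molecules become one; everything here is at B3LYP-D3(BJ)/def2-SVP in the gas phase, the geometries and harmonic frequencies too; a reaction energy here is the product side's energy less the reactant side's, taken between the separate, relaxed molecules of the two sides. In electronic energy the reaction energy is -84.4 kcal/mol, with zero-point energy -78.7 kcal/mol: this step's correction comes to +5.7 kcal/mol. Zero-point energy is what vibrations hold even at absolute zero; one molecule made from two has more vibrations than the two had together. Over 22,029 computed steps of every class in which two molecules become one (up to 28 non-hydrogen atoms), +4.5 kcal/mol is the median correction, and from +3.4 kcal/mol to +5.6 kcal/mol lie four in five; where no class is known, add 4.5 kcal/mol to the electronic reaction energy and keep a margin of 1.1 kcal/mol. That count is mostly of cycloadditions, though, and a whole class of any kind can lie outside its margin. For the 482 steps counted in this class alone the correction has a median of +4.8 kcal/mol and spans +4.2 kcal/mol to +5.8 kcal/mol in four cases of five; this step's own correction lies inside that range. The class's rule gives a further step's reaction energy with zero-point energy as its electronic reaction energy plus 4.8 kcal/mol, give or take 1.0 kcal/mol, that range's farthest reach from its median; a margin here is on the correction alone, not on the reaction energy's own accuracy. On this step the coarser rule gives -79.9 kcal/mol against -78.7 kcal/mol computed: 1.2 kcal/mol apart, outside the coarser rule's margin of 1.1 kcal/mol. Worked with the class's median, -84.4 kcal/mol plus 4.8 kcal/mol comes to -79.6 kcal/mol, 0.9 kcal/mol from the computed -78.7 kcal/mol, inside the class's margin of 1.0 kcal/mol; here the class's rule comes nearer.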